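Reading the drawing: `[cH:6]1[cH:5][n:10][n:8][cH:1][n:11]1.CN(C)[CH:7]=[CH2:3]>>CN(C)[C@@H:7]1[C@H:5]2[CH:6]=[N:11][C@H:1]([N:8]=[N:10]2)[CH2:3]1`. On the alkene, the dimethylamino group sits on C7, and C3 is a bare methylene end. In the ring, C1 carries one hydrogen and stands between the nitrogens N8 and N11. C5 also carries one hydrogen; its neighbours are N10 and C6. C1 and C5 are linked through N8 and N10 on one side and through N11 and C6 on the other. These are the two ring atoms that take up the alkene: C5-C7 forms, and C1-C3 forms. In the drawn product, N10-N8 rises to a double bond, C6-N11 rises to a double bond, and C7-C3 drops to a single bond. C1 and C5 end up joined by three bridges: the pair N8 and N10, the pair N11 and C6, and the pair C3 and C7.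

As drawn, from left to right, this step is a Diels-Alder reaction of an azine with an alkene.

Still open: how high is the saddle point between these two ends, how far does that number move from one kind of energy to the next, how far does it move from one level to the next on the same geometries, and where does the step land?

Convention for these notes: barriers are counted from the separated molecules; unless something else is named they are given in electronic energy, in the gas phase, at ωB97M-V/def2-TZVP//B3LYP-D3(BJ)/def2-SVP. Start with the bare electronic energy. The calculation puts the step at a barrier of 15.7 kcal/mol in electronic energy above the separated molecules at ωB97M-V/def2-TZVP//B3LYP-D3(BJ)/def2-SVP in the gas phase. Now the zero-point correction. That version of the number is a barrier of 17.7 kcal/mol in electronic energy with zero-point energy above the separated molecules at ωB97M-V/def2-TZVP//B3LYP-D3(BJ)/def2-SVP in the gas phase. Next, enthalpy. Here the step carries a barrier of 16.9 kcal/mol in enthalpy above the separated molecules at ωB97M-V/def2-TZVP//B3LYP-D3(BJ)/def2-SVP in the gas phase.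

The free energy of activation is the free energy of the saddle point minus that of the reactants. For this step it comes out as a barrier of 30.7 kcal/mol in free energy (harmonic, 1 atm) above the separated molecules at ωB97M-V/def2-TZVP//B3LYP-D3(BJ)/def2-SVP in the gas phase. Next, the treatment of the low modes. With that change the step has a barrier of 31.0 kcal/mol in free energy (low modes after Grimme, 1 atm) above the separated molecules at ωB97M-V/def2-TZVP//B3LYP-D3(BJ)/def2-SVP in the gas phase. Last on this axis, the standard state. The two versions here are a barrier of 28.8 kcal/mol in free energy (harmonic, 1 M) above the separated molecules at ωB97M-V/def2-TZVP//B3LYP-D3(BJ)/def2-SVP in the gas phase and a barrier of 29.1 kcal/mol in free energy (low modes after Grimme, 1 M) above the separated molecules at ωB97M-V/def2-TZVP//B3LYP-D3(BJ)/def2-SVP in the gas phase.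

Now the other axis: same geometries, different methods for scoring them. Side by side, with the saddle point and the minima on both sides kept as optimised at B3LYP-D3(BJ)/def2-SVP, the barrier in electronic energy above the separated molecules in the gas phase comes to 10.1 kcal/mol at B3LYP-D3(BJ)/def2-SVP, 12.3 kcal/mol at M06-2X/6-311+G(d,p), 6.6 kcal/mol at PBE0-D3(BJ)/def2-SVP and 15.7 kcal/mol at ωB97M-V/def2-TZVP. One at a time, in electronic energy in the gas phase, the change from B3LYP-D3(BJ)/def2-SVP to M06-2X/6-311+G(d,p)//B3LYP-D3(BJ)/def2-SVP raises the barrier, counted from the separated molecules, by 2.3 kcal/mol. Next, in electronic energy in the gas phase, the change from B3LYP-D3(BJ)/def2-SVP to PBE0-D3(BJ)/def2-SVP//B3LYP-D3(BJ)/def2-SVP lowers the barrier, counted from the separated molecules, by 3.5 kcal/mol.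

And where does the step land, with the bicyclic product `CN(C)[C@H]1C[C@@H]2N=C[C@H]1N=N2` in hand? The calculation ends it with a reaction energy of -7.5 kcal/mol in electronic energy between the minima at the two ends of the path at ωB97M-V/def2-TZVP//B3LYP-D3(BJ)/def2-SVP in the gas phase, and beside that stands a reaction energy of -1.0 kcal/mol in electronic energy between the minima at the two ends of the path at B3LYP-D3(BJ)/def2-SVP in the gas phase.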